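The bonds to be made in `n12c(SC[CH:9]=[CH2:5])nncc1c(CC)nc2.C1CCCC(C1)[C:3]#[N+:1][O-:8]>>CCc1ncn2c1cnnc2SC[C@H:9]1[CH2:5][C:3](=[N:1][O:8]1)C1CCCCC1` are C5-C3 and C9-O8. Lost outright is none. In the reactants C5-C9 is drawn double and C3-N1 triple; in the product they are drawn single and double respectively. N1-O8 is drawn single on both sides, with a formal charge on each of its atoms in the reactant only. This is a cycloaddition of a nitrile oxide to a terminal alkene.

Look next at what surrounds the reacting atoms. C5 is a terminal methylene carbon. C9 carries one hydrogen and a methylene group bonded to sulfur, and that sulfur sits on a fused ring system bearing an ethyl group. C3 carries the cyclohexyl group. The product holds a new five-membered ring.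

Several questions are open. How far apart are the atoms of the new bonds at the transition state, and is one of the two further on than the other? What has become of the bonds drawn as multiple? How high is the barrier, and where does the step finish? The coordinates and energies were produced by a neural network potential named OrbMol v2. The potential imitates ωB97M-V/def2-TZVPD. A small network taught on like steps at the potential's target DFT level corrected geometries and energies alike.

The transition state has C5-C3 at 2.16 Å and C9-O8 at 2.28 Å at the saddle point. The product, for comparison, has C5-C3 of length 1.51 Å at the path's product end and a C9-O8 distance of 1.44 Å at the path's end.

What do the bond orders say of the same structure? Here GFN2-xTB supplied both the charges and the Wiberg bond orders. The new bonds show a C5-C3 bond order of 0.27 at the transition state and a C9-O8 bond order of 0.19. The bonds present in the reactants show a C5-C9 bond order of 1.68, a C3-N1 bond order of 2.11 and an N1-O8 bond order of 1.35.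

Now the energy of this arrangement.

Throughout, energies are gas-phase electronic energy, counted from the isolated molecules. The calculation arrives at an activation barrier of 10.5 kcal/mol. For the step as a whole, it has a reaction energy that comes to -51.1 kcal/mol between the separate, relaxed molecules of both sides. A single initial conformer lies behind the barrier.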